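What does "the barrier" of this step mean, given that one saddle point can carry several correct numbers?

The structures come first: `[CH:4]#[N+:9][CH2-:2].N#CC[CH:6]=[CH2:5]>>N#CC[C@@H:6]1[CH2:2][N:9]=[CH:4][CH2:5]1`. C2 is a methylene end with the formal negative charge, and it sits on N9, which holds the formal positive charge. C4 carries one hydrogen and is triple-bonded to N9. In the other partner, C5 is the terminal methylene of the double bond, and C6 carries a methylene link to the cyano group. C4-C5 and C2-C6 are the new bonds, C4-N9 drops to a double bond, and C5-C6 drops to a single bond. The product is a five-membered ring with one nitrogen in it. The step drawn here, read from left to right, is a 1,3-dipolar cycloaddition of a nitrile ylide to an alkene.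

How high is the barrier of this step, in which kind of energy, and from which zero? One convention is needed for the answer: unless the sentence names something else, read every energy as electronic energy at ωB97M-V/def2-TZVP on geometries from B3LYP-D3(BJ)/def2-SVP in the gas phase and every barrier as measured from the separated molecules. On that footing the step has a 5.9 kcal/mol barrier at ωB97M-V/def2-TZVP//B3LYP-D3(BJ)/def2-SVP in the gas phase, in electronic energy, above the separated molecules.

The kinds of energy now come one at a time. With zero-point energy the step has a 7.4 kcal/mol barrier at ωB97M-V/def2-TZVP//B3LYP-D3(BJ)/def2-SVP in the gas phase, in electronic energy with zero-point energy, above the separated molecules. The enthalpy of activation is the enthalpy difference between the saddle point and the starting point of the count, with zero-point and thermal terms included in each. The step has a 6.7 kcal/mol barrier at ωB97M-V/def2-TZVP//B3LYP-D3(BJ)/def2-SVP in the gas phase, in enthalpy, above the separated molecules. The barrier, counted from the separated molecules, moves by 0.8 kcal/mol when enthalpy takes the place of electronic energy at B3LYP-D3(BJ)/def2-SVP in the gas phase: the two values count as about the same.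

The next term is free energy, where the step has a 19.0 kcal/mol barrier at ωB97M-V/def2-TZVP//B3LYP-D3(BJ)/def2-SVP in the gas phase, in free energy (harmonic, 1 atm), above the separated molecules. The barrier, counted from the separated molecules, rises by 13.1 kcal/mol when free energy (harmonic, 1 atm) takes the place of electronic energy at B3LYP-D3(BJ)/def2-SVP in the gas phase. The low modes are a choice inside free energy, and their treatment gives a 19.5 kcal/mol barrier at ωB97M-V/def2-TZVP//B3LYP-D3(BJ)/def2-SVP in the gas phase, in free energy (low modes after Grimme, 1 atm), above the separated molecules. The standard state is a choice as well. With it the step has a 17.1 kcal/mol barrier at ωB97M-V/def2-TZVP//B3LYP-D3(BJ)/def2-SVP in the gas phase, in free energy (harmonic, 1 M), above the separated molecules. Both choices made at once give a 17.6 kcal/mol barrier at ωB97M-V/def2-TZVP//B3LYP-D3(BJ)/def2-SVP in the gas phase, in free energy (low modes after Grimme, 1 M), above the separated molecules.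

From where is the count taken? Everything so far starts at the separated molecules. The two partners also form a complex at the reactant end of the path, and that minimum is a zero of its own. Counted from it, the step has a 9.9 kcal/mol barrier at ωB97M-V/def2-TZVP//B3LYP-D3(BJ)/def2-SVP in the gas phase, in electronic energy, above the complex of the two partners. In free energy with the low modes after Grimme, the same zero gives a 12.8 kcal/mol barrier at ωB97M-V/def2-TZVP//B3LYP-D3(BJ)/def2-SVP in the gas phase, in free energy (low modes after Grimme, 1 atm), above the complex of the two partners. How far apart do the two zeros lie? Counted from the complex of the two partners the barrier in electronic energy at B3LYP-D3(BJ)/def2-SVP in the gas phase is 5.2 kcal/mol higher than counted from the separated molecules. One caution: in a basis of this size each partner borrows the other's basis functions once the two are close, which lowers the complex and the transition state by a few kcal/mol against the separated molecules (basis-set superposition).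

Where does the step lead? The step has a reaction energy of -65.7 kcal/mol at B3LYP-D3(BJ)/def2-SVP in the gas phase, in electronic energy, between the minima at the two ends of the path. The step shows a reaction energy of -72.7 kcal/mol at ωB97M-V/def2-TZVP//B3LYP-D3(BJ)/def2-SVP in the gas phase, in electronic energy, between the minima at the two ends of the path.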